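The step is drawn as `C(C[C@]1(C)[C@@H]([CH:9]=[O:8])O1)C=C(C)C.O=[C:11]([C@@H]1CCC[N:1]1/[CH:3]=[CH:10]\C)[OH:6]>>CC(=CCC[C@@]1([C@@H]([C@@H:9]([OH:8])[C@H:10](C)/[CH:3]=[N+:1]2\[C@H]([C:11](=O)[O-:6])CCC2)O1)C)C`. In the substrate, the aldehyde carbon C9 carries O8 and a single hydrogen. The substrate also holds a three-membered ring of two carbons and one oxygen. C9 is attached to one of those ring carbons. The propanal proline enamine has a five-membered ring that contains one nitrogen. That nitrogen is N1, and it carries C3. C3 is double-bonded to C10, which bears a methyl group. The ring carbon next to N1 carries the carboxyl carbon C11, and O6 on C11 holds H6.

Across the arrow, C9-C10 forms, O8-H6 forms and H6-O6 breaks. C3-C10 falls to a single bond, N1-C3 becomes double, and C9-O8 becomes single. In the product, N1 bears a positive formal charge and O6 a negative one. As drawn, the step is an addition of a proline enamine to an aldehyde.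

How high is the barrier of this step? Does one saddle point give one number when the kind of energy changes, or when the zero of the count changes?

For a first height, energies are gas-phase electronic energy, counted from the isolated molecules, unless said otherwise. A neural network potential named OrbMol v2 produced both geometries and energies. The saddle point carries a 5.5 kcal/mol barrier, in electronic energy, above the isolated molecules. The barrier rests on a single starting conformer.

The next kind of energy on this step brings in the vibrations. The treatment of low modes after Grimme gives each vibration an entropy between that of a harmonic oscillator and that of a free rotor, nearer the rotor the softer the vibration, while zero-point energy and enthalpy stay harmonic. The barrier counted from the separated molecules goes up by 16.9 kcal/mol as free energy (low modes treated after Grimme, 1 atm and 298 K) is used instead of electronic energy. This places the saddle point at a 22.4 kcal/mol barrier, in free energy, above the isolated molecules.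

Now the zero of the count. From the two partners' complex the electronic barrier is 7.3 kcal/mol higher than from the separate molecules. The second count comes to a 12.8 kcal/mol barrier, in electronic energy, above the partners' complex. Beside it stands a 15.5 kcal/mol barrier, in free energy, above the complex of both partners.

The step has a reaction energy of -3.2 kcal/mol, in electronic energy, between the two end minima (counted from the reactants' complex, not from the separated molecules). The potential mimics ωB97M-V/def2-TZVPD. To match DFT on steps of this kind, the energy of the saddle point was lowered by three tenths of a kcal/mol. The electronic energies include no zero-point energy, while a hydrogen moves in this step.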